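All eight paths start from the same two molecules and make the same kind of change. The diene `F/[CH:7]=[CH:9]/[CH:1]=[CH2:8]` has fluorine on C7 and a methylene end at C8. It meets the dione `O=C1C=CC(=O)C(Cl)=C1`, whose ring carries two carbonyl groups, two carbon-carbon double bonds and one chlorine. In every path two new carbon-carbon bonds form in the same step, one from C7 and one from C8. C1-C9 rises to a double bond, and C8-C1 and C9-C7 each drop to a single bond. At every transition state the reacting atoms form a ring of six atoms.

Where, then, does the fork lie? It lies in the dione. Labelled as `O=C1C=CC(=O)[CH:5]=[C:10]1Cl`, it offers the bond C5-C10, with chlorine on C10 and hydrogen on C5. Labelled as `O=C1C=C(Cl)C(=O)[CH:4]=[CH:6]1`, it offers the bond C4-C6, with hydrogen on both atoms. Whichever bond reacts drops to a single bond. Each of the two can take the diene in two ways round, which gives four pairs of new bonds.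

Path 6 and path 5 form C8-C10 and C7-C5: `F/[CH:7]=[CH:9]/[CH:1]=[CH2:8].O=C1C=CC(=O)[CH:5]=[C:10]1Cl>>O=C1C=CC(=O)[C@H:5]2[C@H:7](F)[CH:9]=[CH:1][CH2:8][C@@:10]12Cl`. Path 1 and path 2 form C8-C6 and C7-C4: `F/[CH:7]=[CH:9]/[CH:1]=[CH2:8].O=C1C=C(Cl)C(=O)[CH:4]=[CH:6]1>>O=C1C=C(Cl)C(=O)[C@@H:4]2[C@H:7](F)[CH:9]=[CH:1][CH2:8][C@H:6]12`. Path 8 and path 7 form C8-C5 and C7-C10. Path 4 and path 3 form C8-C4 and C7-C6. Within each pair the two paths go by different names: path 6, path 2, path 8 and path 4 are exo, and path 5, path 1, path 7 and path 3 are endo. Three things are open. What lengths do the new bonds have at each transition state? How high is each barrier? What do the reaction energies do beside those barriers?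

Take the lengths. Path 6 shows 2.25 Å for C8-C10 and 2.22 Å for C7-C5 at the transition state of path 6. Path 1 shows 2.14 Å for C8-C6 and 2.33 Å for C7-C4 at the transition state of path 1. Path 8 has 2.09 Å for C8-C5 and 2.41 Å for C7-C10 at the transition state of path 8. Path 2 has 2.18 Å for C8-C6 and 2.33 Å for C7-C4 at the transition state of path 2. Path 7 shows 1.99 Å for C8-C5 and 2.56 Å for C7-C10 at the transition state of path 7. Path 4 shows 2.21 Å for C8-C4 and 2.29 Å for C7-C6 at the transition state of path 4. Path 3 has 2.18 Å for C8-C4 and 2.28 Å for C7-C6 at the transition state of path 3. Path 5 has 2.26 Å for C8-C10 and 2.16 Å for C7-C5 at the transition state of path 5.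

How high does each path go? Unless something else is named, an energy here is an electronic energy at ωB97M-V/def2-TZVP on geometries from B3LYP-D3(BJ)/def2-SVP in the gas phase, and a barrier is counted from the separated molecules. Path 6 has a barrier of 18.6 kcal/mol in electronic energy above the separated molecules at ωB97M-V/def2-TZVP//B3LYP-D3(BJ)/def2-SVP in the gas phase on path 6. Path 1 has a barrier of 13.3 kcal/mol in electronic energy above the separated molecules at ωB97M-V/def2-TZVP//B3LYP-D3(BJ)/def2-SVP in the gas phase on path 1. Path 8 shows a barrier of 17.5 kcal/mol in electronic energy above the separated molecules at ωB97M-V/def2-TZVP//B3LYP-D3(BJ)/def2-SVP in the gas phase on path 8. Path 2 shows a barrier of 16.6 kcal/mol in electronic energy above the separated molecules at ωB97M-V/def2-TZVP//B3LYP-D3(BJ)/def2-SVP in the gas phase on path 2. Path 7 comes to a barrier of 14.4 kcal/mol in electronic energy above the separated molecules at ωB97M-V/def2-TZVP//B3LYP-D3(BJ)/def2-SVP in the gas phase on path 7. Path 4 comes to a barrier of 16.7 kcal/mol in electronic energy above the separated molecules at ωB97M-V/def2-TZVP//B3LYP-D3(BJ)/def2-SVP in the gas phase on path 4. Path 3 has a barrier of 13.5 kcal/mol in electronic energy above the separated molecules at ωB97M-V/def2-TZVP//B3LYP-D3(BJ)/def2-SVP in the gas phase on path 3. Path 5 has a barrier of 15.6 kcal/mol in electronic energy above the separated molecules at ωB97M-V/def2-TZVP//B3LYP-D3(BJ)/def2-SVP in the gas phase on path 5.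

Path 1 and path 3 share the bond C4-C6 and the name endo, and they differ in which of C4 and C6 takes C8. Set side by side, the barrier in electronic energy above the separated molecules at ωB97M-V/def2-TZVP//B3LYP-D3(BJ)/def2-SVP in the gas phase of path 1 and that of path 3 lie 0.2 kcal/mol apart, which counts as about the same. Path 1 and path 3 lie too close to name a winner. Path 7 comes into the comparison next: the barrier in electronic energy above the separated molecules at ωB97M-V/def2-TZVP//B3LYP-D3(BJ)/def2-SVP in the gas phase on path 1, 13.3 kcal/mol, is lower than that on path 7, 14.4 kcal/mol. Among the exo paths and path 5, the barrier in electronic energy above the separated molecules at ωB97M-V/def2-TZVP//B3LYP-D3(BJ)/def2-SVP in the gas phase on path 2, 16.6 kcal/mol, and that on path 5, 15.6 kcal/mol, are about the same. Beside that pair, the barrier in electronic energy above the separated molecules at ωB97M-V/def2-TZVP//B3LYP-D3(BJ)/def2-SVP in the gas phase on path 4, 16.7 kcal/mol, and that on path 8, 17.5 kcal/mol, are about the same. Across the eight paths the calculation finds a range of 5.3 kcal/mol between the lowest and the highest value of the barrier in electronic energy above the separated molecules at ωB97M-V/def2-TZVP//B3LYP-D3(BJ)/def2-SVP in the gas phase in the series. The highest barrier in electronic energy above the separated molecules at ωB97M-V/def2-TZVP//B3LYP-D3(BJ)/def2-SVP in the gas phase in the series is 18.6 kcal/mol, on path 6.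

How do the two new bonds compare within one transition state? By bond order is meant the Wiberg bond order in the IAO basis, at B3LYP-D3(BJ)/def2-SVP. The transition state is early in all eight paths. For the pair C8-C10 and C7-C5, C8-C10 stands at 35% of its change in bond order at the transition state of path 6, and C7-C5 stands at 35% of its change in bond order. In that structure, C7-C5 and C8-C10 are about equally far along at the transition state of path 6. Turning to the bond C4-C6, C8-C6 stands at 40% of its change in bond order at the transition state of path 1, and C7-C4 stands at 29% of its change in bond order. With C5-C10 taken the other way round, C8-C5 stands at 45% of its change in bond order at the transition state of path 8, and C7-C10 stands at 27% of its change in bond order. Then C8-C6 stands at 38% of its change in bond order at the transition state of path 2, and C7-C4 stands at 30% of its change in bond order. C8-C5 is further along than C7-C10 at the transition state of path 7. In numbers, C8-C5 stands at 48% of its change in bond order at the transition state of path 7, and C7-C10 stands at 20% of its change in bond order. At the transition state of path 4, C8-C4 and C7-C6 are about equally far along, and in numbers C8-C4 stands at 36% of its change in bond order at the transition state of path 4. Then C8-C4 stands at 37% of its change in bond order at the transition state of path 3, and C7-C6 stands at 31% of its change in bond order. C7-C5 and C8-C10 are about equally far along at the transition state of path 5.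

Now the products. Each carries a new six-membered carbon ring, with fluorine on C7 and a double bond between C9 and C1. On path 6, path 8, path 7 and path 5 the chlorine ends up on C10, a ring-fusion carbon, as in `O=C1C=CC(=O)[C@]2(Cl)CC=C[C@@H](F)[C@H]12`. On path 1, path 2, path 4 and path 3 it stays on a double bond of the dione ring, as in `O=C1C(Cl)=CC(=O)[C@H]2CC=C[C@@H](F)[C@@H]12`. The calculation orders the eight as follows, in rising order of the reaction energy in electronic energy between the separate, relaxed molecules of the two sides at ωB97M-V/def2-TZVP//B3LYP-D3(BJ)/def2-SVP in the gas phase: path 3, -45.7 kcal/mol, and path 5, -45.7 kcal/mol, and path 4, -45.6 kcal/mol, and path 1, -45.5 kcal/mol, and path 2, -45.4 kcal/mol, about the same; path 6, -44.3 kcal/mol, and path 7, -44.1 kcal/mol, and path 8, -43.8 kcal/mol, about the same.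

Does the reaction energy go along with the barrier here?

Among the eight paths, in nine of the twelve pairs that differ in both, the lower barrier in electronic energy above the separated molecules at ωB97M-V/def2-TZVP//B3LYP-D3(BJ)/def2-SVP in the gas phase goes with the lower reaction energy between the separate, relaxed molecules of the two sides, in the other three with the higher; in ten further pairs the barrier differs though the reaction energy does not.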